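In `CCO[C:6]1=[C:8](C(F)(F)F)[C@@H:2]2CC[C@H:7]1[C:5]2=[O:4]>>CCO[C:6]1=[CH:7]CC[CH:2]=[C:8]1C(F)(F)F.[C-:5]#[O+:4]`, the reactant carries an ethoxy group on C6 and a trifluoromethyl group on C8, the two carbons of its one carbon-carbon double bond. The ethoxy oxygen is attached directly to C6, which is bonded to C7; the trifluoromethyl carbon, with its three fluorines, is attached directly to C8, which is bonded to C2. C2 and C7 each bear one hydrogen and are linked to each other by a chain of two methylene groups. They are also both bonded to C5, the carbonyl carbon of a ketone, which carries O4 and no further group. The molecule holds a six-membered carbon ring containing the double bond and both methylene groups, and the carbonyl group spans that ring. In the reaction C2-C5 and C7-C5 break, and C5 leaves with O4 as carbon monoxide, a molecule of two atoms joined by a triple bond, with a formal negative charge on C5 and a formal positive charge on O4. The ring that stays behind is a diene: C8-C6 drops to a single bond, C2-C8 and C6-C7 each rise to a double bond, and C2 and C7 now each bear one hydrogen on a double bond. 33 reactions that we have computed ourselves make up a card (a summary in numbers, counted over reactions of one class) of this reaction's class: each is, as drawn, a cheletropic loss of carbon monoxide from a cyclic ketone to a diene; these reactions all start from a 7-norbornenone with groups on both carbons of the double bond; they have 15 to 19 non-hydrogen atoms in all. Electronic energies throughout, at ωB97M-V/def2-TZVP//B3LYP-D3(BJ)/def2-SVP in the gas phase; barriers are measured from the minimum at the reactant end of the path. The card's barriers: median 38.1 kcal/mol; eight in ten from 35.6 kcal/mol to 39.3 kcal/mol. As an estimate for a member left out, the median of the others has a mean absolute error of 1.2 kcal/mol; for 82% of the members it lies within two kcal/mol. Made without this reaction, the estimate is 38.1 kcal/mol. The barrier that the calculation finds for this reaction is 37.9 kcal/mol. This reaction's barrier falls inside the span of eight of ten of the card's barriers. Estimate and calculation lie 0.2 kcal/mol apart, the estimate too high; on the mean the card errs by 1.2 kcal/mol, so this miss is the smaller. The card tells the two breaking bonds by their length: in each of its reactions the shorter one and the longer one; at the saddle point, the shorter breaking bond (C2-C5 here) spans 1.96 Å to 2.10 Å over the card's middle eight tenths, is estimated at 2.05 Å and calculated at 2.07 Å; the longer breaking bond (C7-C5 here) spans 2.11 Å to 2.27 Å over the card's middle eight tenths, is estimated at 2.16 Å and calculated at 2.10 Å.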